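How do the chair path and the boat path of this ether compare, and how high is each barrier?

Let us begin with the drawing, before any calculation. The starting structure is `C/[CH:4]=[CH:3]/[CH2:1][O:6]/[CH:8]=[CH:7]/Br`. Read along the chain: a methyl group sits on C4, C4 is double-bonded to C3, C3 is joined to the methylene carbon C1, and C1 is bound to O6. On the far side of O6 comes C8, double-bonded to C7, and C7 carries a bromine atom. Both double bonds are drawn trans. The two carbons that must meet, C4 and C7, thus carry one substituent each: the methyl group on one, the bromine on the other.

Now mark what has to change. The new bond C7-C4 forms and O6-C1 breaks. C8-O6 rises to a double bond, and C1-C3 rises to a double bond. C7-C8 drops to a single bond, and C3-C4 drops to a single bond. The whole change reads `C/[CH:4]=[CH:3]/[CH2:1][O:6]/[CH:8]=[CH:7]/Br>>C[C@@H:4]([CH:3]=[CH2:1])[C@@H:7](Br)[CH:8]=[O:6]`. At the transition state C1, C3, C4, C7, C8 and O6 form a ring of six atoms.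

Where, then, is the fork? Both paths make and break exactly these bonds, and they go by two names: the chair path has a chair-shaped ring at its transition state, the boat path a boat-shaped one. The chair path ends at `[CH2:1]=[CH:3][C@H:4](C)[C@@H:7](Br)[CH:8]=[O:6]` and the boat path at `[CH2:1]=[CH:3][C@H:4](C)[C@H:7](Br)[CH:8]=[O:6]`, two drawings that differ in the configuration at C7.

From these structures one would expect the methyl group and the bromine to decide the matter. The forecaster reasoned that a chair would let both groups sit pseudoequatorial, with the two halves of the ring staggered. It thought that a boat would lay those halves eclipsed, one over the other. The forecaster judged that the large bromine would make the eclipsed contacts worse. The forecaster expected that the chair path would have the lower barrier, and it guessed a definite size for the gap.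

For the energies, the level is ωB97M-V/def2-TZVP//B3LYP-D3(BJ)/def2-SVP in the gas phase and the energies are given in electronic energy, unless something else is named; a barrier is counted from the reactant at its lowest located minimum. On the two barriers, the blind forecast that the chair path would have the lower barrier holds: the barrier in electronic energy above the reactant at its lowest located minimum at ωB97M-V/def2-TZVP//B3LYP-D3(BJ)/def2-SVP in the gas phase on the chair path, 29.6 kcal/mol, is lower than that on the boat path, 34.4 kcal/mol. The blind forecast of 4.0 kcal/mol for the gap by which the chair path would lie below the other, both barriers taken in electronic energy above the reactant at its lowest located minimum at ωB97M-V/def2-TZVP//B3LYP-D3(BJ)/def2-SVP in the gas phase, came out 0.8 kcal/mol too small, which counts as a hit.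

Set as one figure, the barrier in electronic energy above the reactant at its lowest located minimum at ωB97M-V/def2-TZVP//B3LYP-D3(BJ)/def2-SVP in the gas phase of the boat path lies 4.8 kcal/mol above that of the chair path. On these barriers, the chair path is favoured over the boat path, of the paths computed.

What do the two saddle points look like? The optimised chair geometry has 2.40 Å for C7-C4 and 2.00 Å for O6-C1 at the chair transition state. The optimised boat geometry has 2.50 Å for C7-C4 and 2.08 Å for O6-C1 at the boat transition state.

How far have these bonds come? Here the bond orders are of Wiberg's kind, in the IAO basis, at B3LYP-D3(BJ)/def2-SVP. On average the two forming and breaking bonds stand at 44% of their change in bond order at the chair transition state, and at the chair transition state, O6-C1 is further along than C7-C4. Turning to the boat, on average the two forming and breaking bonds stand at 47% of their change in bond order at the boat transition state, and at the boat transition state, O6-C1 is further along than C7-C4.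

The next question is how evenly the two bonds move: the synchronicity at the chair transition state, 0.65, is larger than that at the boat transition state, 0.56. And where on the path do the saddle points stand? The transition state is central in both paths.

What about the products? The reaction energy in electronic energy between the separate, relaxed molecules of the two sides at ωB97M-V/def2-TZVP//B3LYP-D3(BJ)/def2-SVP in the gas phase on the chair path, -18.0 kcal/mol, and that on the boat path, -17.6 kcal/mol, are about the same.

A second pair of barriers stands beside the first: the barrier in electronic energy above the reactant at its lowest located minimum at B3LYP-D3(BJ)/def2-SVP in the gas phase on the chair path, 23.9 kcal/mol, is lower than that on the boat path, 27.1 kcal/mol.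

Does the C7-C4 distance at the transition state go along with the barrier here?

In this pair the lower barrier in electronic energy above the reactant at its lowest located minimum at ωB97M-V/def2-TZVP//B3LYP-D3(BJ)/def2-SVP in the gas phase goes with the shorter C7-C4 distance at the transition state.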